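Start with the groups beside the metal in this step: `Brc1cc(-c2nnc([C:7](Cc3ccccc3)=[O:1])o2)[nH]c1Br.[IrH+:5]1<-2<-3<-4<-5(<-[NH2:6]CC[N:4]1S(=O)(=O)c1ccc(C)cc1)<-[c]1([c]2([c]5(C)[c-]3([c]14C)C)C)C>>Brc1cc(-c2nnc([C@H:7](Cc3ccccc3)[OH:1])o2)[nH]c1Br.[Ir+:5]<-1<-2<-3<-45(<-[c-]6([c]4(C)[c]1([c]3(C)[c]62C)C)C)[N:4](S(=O)(c1ccc(cc1)C)=O)CC[NH:6]5`. The ligands on Ir5 at the start include pentamethylcyclopentadienyl and a tosylated ethylenediamine. The diamine closes a five-membered ring with Ir5 through N6 and N4, and the sulfonyl group sits on N4. Ir5 also carries H5, and N6 carries H6. Arrows in the drawing mark atoms through which ligands lend electrons to the metal, and neighbouring carbons with arrows are held side-on as one unit. The charges drawn on the metal and on its ring cancel, and the complex is neutral. Both energies and geometries stem from a neural network potential named OrbMol v2. And the partner? It is a ketone: C7 holds O1, a benzyl group and an oxadiazole ring that leads on to a dibromopyrrole. At the start and at the end the two molecules lie together as a single complex. Which atoms move, then? By the drawing, C7-H5 and O1-H6 form, and Ir5-H5 and N6-H6 break. What happens here is the reduction of a carbonyl group by an iridium hydride and the amine bound beside it. Look at the end of the drawing and you find a secondary alcohol, with C7 as a stereocentre.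

The drawing leaves you some questions. How do the partners meet? In the arrangement computed, the aromatic ring on C7 faces the ring ligand of Ir5. How far has each hydrogen travelled? Follow H5 first. Ir5-H5 is 1.59 Å in the starting form and 1.90 Å at the top of the barrier, and C7-H5 is 1.22 Å at the top of the barrier and 1.10 Å in the final form. Then follow H6. N6-H6 runs from 1.02 Å in the starting form to 1.14 Å at the top of the barrier, and O1-H6 is 0.98 Å in the final form. The saddle-point length of O1-H6 is left out, as the method fixes it less well. At the transition state the hydride lies nearer to carbon than to the metal but still bridges both, and the proton is on the move. At the top of the barrier the angle Ir5-H5-C7 comes to 152°. And the bonds that stay in place? O1-C7 measures 1.31 Å at the top of the barrier, against 1.21 Å in the starting form and 1.40 Å in the final form. Ir5-N6 goes from 2.15 Å through 2.09 Å at the top of the barrier to 1.96 Å, and Ir5-N4 moves from 2.12 Å through 2.07 Å at the top of the barrier to 2.02 Å.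

What does the step cost you? OrbMol v2 imitates ωB97M-V/def2-TZVPD; a small network taught at that level on like steps corrected its electronic energies. Electronic energies include no zero-point energy, and a hydrogen moves in this step. Energies are gas-phase electronic energy, measured from the first minimum. The path makes a climb of 15.8 kcal/mol to the saddle point. The barrier counts from a single conformer and arrangement of the partners, and a lower one may exist. The end minus the start comes to 0.0 kcal/mol, and the two count as level.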